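Which bonds have to be made and broken in `F[C:8]F.O=C[C:2](F)=[CH2:7]>>O=C[C@@:2]1(F)[C:8](F)(F)[CH2:7]1`? You make two: C8-C7 and C8-C2 form. As drawn, from left to right, this step is an addition of a singlet carbene to an alkene (cyclopropanation). What happens to the bond between the two alkene carbons? C7-C2 drops to a single bond, and nothing is lost outright. What are the molecules on the left? C8 is the carbene carbon of difluorocarbene, `F[C:8]F`, and it carries two fluorines. Its partner, the alkene `[CH2:7]=[C:2](F)C=O`, has a methylene end at C7; C2, the other alkene carbon, bears one fluorine and an aldehyde group. And the right side? You get one molecule, `O=C[C@:2]1(F)[CH2:7][C:8]1(F)F`, a three-membered ring of C2, C7 and C8. What does C2 carry there? It carries four different substituents: its fluorine, the aldehyde group, C7 and C8. The product is drawn with one defined configuration at C2. Electronic energies in the gas phase are used throughout; each reaction energy is taken between the separate, relaxed molecules of the two sides; the geometries come from B3LYP-D3(BJ)/def2-SVP and stay the same at both levels. From B3LYP-D3(BJ)/def2-SVP to ωB97M-V/def2-TZVP this step's reaction energy goes from -48.1 kcal/mol to -43.5 kcal/mol; the shift is +4.6 kcal/mol. For this class (134 counted steps), shifts run from +3.1 kcal/mol to +5.7 kcal/mol in eight cases of ten, with a median of +5.1 kcal/mol; this step is among those counted and lies inside that span. Given a further step of the class, add 5.1 kcal/mol to the value at B3LYP-D3(BJ)/def2-SVP, and the result estimates that step's reaction energy at ωB97M-V/def2-TZVP, give or take 2.0 kcal/mol (how far that span reaches from its median); such a margin covers the move from one level to the other and says nothing of the error left at the second. For this step the rule yields -48.1 kcal/mol plus 5.1 kcal/mol, that is -43.0 kcal/mol, against -43.5 kcal/mol at ωB97M-V/def2-TZVP, a gap of 0.5 kcal/mol, inside the margin.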